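What sits on the reacting atoms? The drawing has to answer that before anything else: `O=C1CC[N+:6](=[CH2:9])[N-:5]1.C[C:1](C1CC1)=[CH2:8]>>C[C@@:1]1(C2CC2)[CH2:9][N:6]2CCC(=O)[N:5]2[CH2:8]1`. On the left, C9 is a bare methylene end, doubly bonded to N6, which carries the positive charge. N6 is bonded directly to N5, which carries the negative charge and stands next to the ring carbonyl group. In the alkene, C1 bears a methyl group and a cyclopropyl group, while C8 is a bare methylene end. Which bonds have to change? C9-C1 forms and N5-C8 forms, while C9-N6 drops to a single bond and C1-C8 drops to a single bond. The step drawn here, read from left to right, is a 1,3-dipolar cycloaddition of an azomethine imine to an alkene.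

How high should the climb be? The forecaster reasoned that the methyl and cyclopropyl groups would push electron density toward C1 and suit the electrophilic carbon C9, but was probably mistaken, since such groups usually make the far carbon, C8, the nucleophilic end of the alkene. It reasoned that this supposed match should lower the barrier somewhat. The forecaster argued that this gain would be offset by the cost of bonding to a fully substituted carbon and by the lack of a strongly activating conjugating group on the alkene. The forecaster judged that the dipole would be fairly reactive, with the negative charge on N5 delocalized onto the carbonyl and then released as the bond to C8 formed. It thought that the same delocalization would stabilize the dipole enough to keep the barrier from being very low. And how far should the step fall? The forecaster reasoned that pi bonds would turn into sigma bonds and that a charge-separated dipole would be quenched. It expected the step to run downhill to a saturated bicycle.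

A barrier means nothing until its terms are fixed. The level is ωB97M-V/def2-TZVP//B3LYP-D3(BJ)/def2-SVP in the gas phase, the energies are given in electronic energy and a barrier is counted from the separated molecules, unless something else is named. On those terms, the calculation gives a barrier of 13.7 kcal/mol at ωB97M-V/def2-TZVP//B3LYP-D3(BJ)/def2-SVP in the gas phase, in electronic energy, above the separated molecules. The blind forecast of 19.0 kcal/mol for the barrier in electronic energy above the separated molecules at ωB97M-V/def2-TZVP//B3LYP-D3(BJ)/def2-SVP in the gas phase proved 5.3 kcal/mol too high.

Is that one number the barrier, though? A sceptic would hold the structures still and vary the method. Level after level on the same structures (the saddle point and the minima on both sides, from B3LYP-D3(BJ)/def2-SVP), the barrier in electronic energy above the separated molecules in the gas phase reads 9.0 kcal/mol at B3LYP-D3(BJ)/def2-SVP, 18.6 kcal/mol at B3LYP/6-31G(d), 13.9 kcal/mol at B3LYP-D3(BJ)/def2-TZVP, 10.6 kcal/mol at ωB97X-D/def2-SVP and 13.7 kcal/mol at ωB97M-V/def2-TZVP. What does each change amount to, counted from the level that supplied the geometries? In electronic energy in the gas phase, the change from B3LYP-D3(BJ)/def2-SVP to B3LYP/6-31G(d)//B3LYP-D3(BJ)/def2-SVP raises the barrier, counted from the separated molecules, by 9.6 kcal/mol. The second comparison is of the same kind: in electronic energy in the gas phase, the change from B3LYP-D3(BJ)/def2-SVP to B3LYP-D3(BJ)/def2-TZVP//B3LYP-D3(BJ)/def2-SVP raises the barrier, counted from the separated molecules, by 4.9 kcal/mol. In the third comparison, in electronic energy in the gas phase, the change from B3LYP-D3(BJ)/def2-SVP to ωB97X-D/def2-SVP//B3LYP-D3(BJ)/def2-SVP raises the barrier, counted from the separated molecules, by 1.6 kcal/mol.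

One question remains on the barrier: what happens once a surrounding medium enters? The barrier, counted from the separated molecules, rises by 2.4 kcal/mol on the way from the gas phase into a conductor-like polarizable continuum model of toluene, at B3LYP-D3(BJ)/def2-SVP, in electronic energy. A second model of that solvent comes next: the barrier, counted from the separated molecules, rises by 2.2 kcal/mol on the way from the gas phase into the SMD (solvation model based on density) continuum model of toluene, at B3LYP-D3(BJ)/def2-SVP, in electronic energy. Then comes the other solvent, first with one model: the barrier, counted from the separated molecules, rises by 4.6 kcal/mol on the way from the gas phase into a conductor-like polarizable continuum model of acetonitrile, at B3LYP-D3(BJ)/def2-SVP, in electronic energy. Its second model completes the set: the barrier, counted from the separated molecules, rises by 4.1 kcal/mol on the way from the gas phase into the SMD (solvation model based on density) continuum model of acetonitrile, at B3LYP-D3(BJ)/def2-SVP, in electronic energy.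

Where does the step lead? The step has a reaction energy of -31.1 kcal/mol at B3LYP-D3(BJ)/def2-SVP in the gas phase, in electronic energy, between the minima at the two ends of the path. It shows a reaction energy of -35.6 kcal/mol at ωB97M-V/def2-TZVP//B3LYP-D3(BJ)/def2-SVP in the gas phase, in electronic energy, between the minima at the two ends of the path. The calculation adds a reaction energy of -43.5 kcal/mol at ωB97M-V/def2-TZVP//B3LYP-D3(BJ)/def2-SVP in the gas phase, in electronic energy, between the separate, relaxed molecules of the two sides. The blind forecast of -36.0 kcal/mol for the reaction energy in electronic energy between the separate, relaxed molecules of the two sides at ωB97M-V/def2-TZVP//B3LYP-D3(BJ)/def2-SVP in the gas phase proved 7.5 kcal/mol too high.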